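`C[N+:5]([B-:4](F)(F)[CH2:8][CH:6]=[CH2:2])=[C:9](C)C`

Only one group differs between the two reactants: the methyl on N5 of `C[N+:5]([B-:4](F)(F)[CH2:8][CH:6]=[CH2:2])=[C:9](C)C` is replaced by a difluoromethyl in `C[C:9](C)=[N+:5](C(F)F)[B-:4](F)(F)[CH2:8][CH:6]=[CH2:2]`. Both members run the same drawn step, written here for the methyl member: `C[N+:5]([B-:4](F)(F)[CH2:8][CH:6]=[CH2:2])=[C:9](C)C>>C[N:5]([B:4](F)F)[C:9](C)(C)[CH2:2][CH:6]=[CH2:8]`. In it C2-C9 forms and C8-B4 breaks, C2-C6 and N5-C9 each drop to a single bond, and C6-C8 rises to a double bond. The reacting atoms form a ring of six atoms, a chair, in both members. The varied group sits on N5, and N5 is bonded to both B4 and C9, the two atoms at which a bond is lost and a bond is made. The group itself takes part in neither of those two bonds.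

A sceptic wants three things known here. What does the swap do to the barrier? What does it do to each of the two bonds at the saddle point? Where does each step end?

The barrier comes first, and it needs a convention: energies are given in electronic energy at ωB97M-V/def2-TZVP//B3LYP-D3(BJ)/def2-SVP in the gas phase and a barrier is counted from the reactant at its lowest located minimum, unless something else is named. The calculation has it that from the methyl member to the difluoromethyl member the barrier in electronic energy above the reactant at its lowest located minimum at ωB97M-V/def2-TZVP//B3LYP-D3(BJ)/def2-SVP in the gas phase goes down by 5.6 kcal/mol, from 14.8 kcal/mol to 9.2 kcal/mol.

One gap in energy says nothing yet about the structures, and those have to be looked at bond by bond. The new bond closes at C9, one neighbour of N5. What length does C2-C9 have at each transition state? In the optimised structures, C2-C9 at the transition state of the methyl member, 2.06 Å, is shorter than that bond at the transition state of the difluoromethyl member, 2.13 Å. A distance is still only a distance, and what has to be known next is how much of the bonding has changed. The bond orders are of Wiberg's kind, in the IAO basis, at B3LYP-D3(BJ)/def2-SVP. On that measure, the share of its change in bond order that C2-C9 has made at the transition state of the methyl member, 48%, is larger than that at the transition state of the difluoromethyl member, 41%.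

Now the bond that breaks, at B4, the other neighbour of N5. What length does C8-B4 have at each transition state? The optimised structures have it that C8-B4 at the transition state of the difluoromethyl member, 1.77 Å, is shorter than that bond at the transition state of the methyl member, 1.86 Å. And what share of its change has that bond made? Here, the share of its change in bond order that C8-B4 has made at the transition state of the difluoromethyl member, 28%, is smaller than that at the transition state of the methyl member, 38%.

Those are two bonds taken singly. Where does each saddle point stand on the path as a whole? On that question, the transition state of the methyl member is central, and the transition state of the difluoromethyl member is early.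

One thing remains to be checked: the end of each step. Computed from end to end, the reaction energy in electronic energy between the reactant and the product, each at its lowest located minimum at ωB97M-V/def2-TZVP//B3LYP-D3(BJ)/def2-SVP in the gas phase for the difluoromethyl member, -22.5 kcal/mol, is lower than that for the methyl member, -14.8 kcal/mol.

Does the C8-B4 distance at the transition state go along with the barrier here?

In this pair the lower barrier in electronic energy above the reactant at its lowest located minimum at ωB97M-V/def2-TZVP//B3LYP-D3(BJ)/def2-SVP in the gas phase goes with the shorter C8-B4 distance at the transition state.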